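`C/[N:2]=[N+:8](\C)[N-:4]c1ccccc1.[CH:5]#[CH:9]`

Let us begin with the ring of atoms in which the bonds change: at the saddle point N2, N8, N4, C9 and C5 make up a ring of five atoms. On the left of the board we have `C/[N:2]=[N+:8](\C)[N-:4]c1ccccc1`, where N2 and N8 each carry a methyl group, N4 carries the phenyl ring, N8 bears the formal positive charge and N4 the formal negative one. Beside it stands `[CH:5]#[CH:9]`, with one hydrogen on each of C5 and C9. On the right we draw `C[N:2]1[N:8](C)[N:4](c2ccccc2)[CH:9]=[CH:5]1`. Two new bonds form, N2-C5 and N4-C9. N2-N8 drops to a single bond. C5-C9, a triple bond on the left, is a double bond on the right.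

The step drawn here, read from left to right, is a 1,3-dipolar cycloaddition of an azimine to an alkyne.

Two questions stand open. How high is the barrier at this saddle point? And how far does that number differ from level to level? We optimise the saddle point and the minima on both sides at B3LYP-D3(BJ)/def2-SVP; every other level here is a single point on those geometries. What follows is electronic energy at B3LYP-D3(BJ)/def2-SVP in the gas phase wherever nothing else is named, with each barrier counted from the separated molecules.

We take up the two levels that share a basis set with each other. Set against B3LYP-D3(BJ)/def2-SVP, B3LYP/6-31G(d)//B3LYP-D3(BJ)/def2-SVP raises the barrier, counted from the separated molecules, by 5.6 kcal/mol, both in electronic energy in the gas phase. Set against B3LYP-D3(BJ)/def2-SVP, M06-2X/6-31G(d)//B3LYP-D3(BJ)/def2-SVP raises the barrier, counted from the separated molecules, by 1.3 kcal/mol, both in electronic energy in the gas phase. Next comes the level that shares its basis set with the geometry's own level: set against B3LYP-D3(BJ)/def2-SVP, PBE0-D3(BJ)/def2-SVP//B3LYP-D3(BJ)/def2-SVP lowers the barrier, counted from the separated molecules, by 1.4 kcal/mol, both in electronic energy in the gas phase. The remaining level has a basis set of its own: set against B3LYP-D3(BJ)/def2-SVP, ωB97X-D/def2-TZVP//B3LYP-D3(BJ)/def2-SVP raises the barrier, counted from the separated molecules, by 6.7 kcal/mol, both in electronic energy in the gas phase.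

What are the barriers themselves, in the same order of levels? Keeping the structures of the saddle point and of the minima on both sides as B3LYP-D3(BJ)/def2-SVP gave them, the barrier in electronic energy above the separated molecules in the gas phase is 8.3 kcal/mol at B3LYP-D3(BJ)/def2-SVP, 13.9 kcal/mol at B3LYP/6-31G(d), 9.6 kcal/mol at M06-2X/6-31G(d), 7.0 kcal/mol at PBE0-D3(BJ)/def2-SVP and 15.0 kcal/mol at ωB97X-D/def2-TZVP.

Now the step as a whole, from the two separate molecules on the left to the ring on the right. The calculation gives a reaction energy of -67.5 kcal/mol in electronic energy between the separate, relaxed molecules of the two sides at B3LYP-D3(BJ)/def2-SVP in the gas phase. Beside it we write a reaction energy of -60.9 kcal/mol in electronic energy between the separate, relaxed molecules of the two sides at B3LYP/6-31G(d)//B3LYP-D3(BJ)/def2-SVP in the gas phase. Then come a reaction energy of -71.4 kcal/mol in electronic energy between the separate, relaxed molecules of the two sides at M06-2X/6-31G(d)//B3LYP-D3(BJ)/def2-SVP in the gas phase and a reaction energy of -76.3 kcal/mol in electronic energy between the separate, relaxed molecules of the two sides at PBE0-D3(BJ)/def2-SVP//B3LYP-D3(BJ)/def2-SVP in the gas phase. The board closes with a reaction energy of -65.3 kcal/mol in electronic energy between the separate, relaxed molecules of the two sides at ωB97X-D/def2-TZVP//B3LYP-D3(BJ)/def2-SVP in the gas phase.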